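`CC(=O)[CH:6]=[N+:7]=[N-:8].COC[CH:9]=[S:1]`

An acetyl group sits on the diazo carbon C6 and a methoxymethyl group on the thiocarbonyl carbon C9, each beside one hydrogen, in `CC(=O)[CH:6]=[N+:7]=[N-:8].COC[CH:9]=[S:1]>>COC[C@@H:9]1[N:8]=[N:7][C@@H:6](C(C)=O)[S:1]1`. As drawn, from left to right, this step is a 1,3-dipolar cycloaddition of a diazo compound to a thiocarbonyl group. The left side holds two separate molecules. In the diazo ketone `CC(=O)[CH:6]=[N+:7]=[N-:8]`, the chain of C6, N7 and N8 ends in N8, which bears the formal negative charge, while the central N7 bears the formal positive charge. The thioaldehyde `COC[CH:9]=[S:1]` has its carbon-sulfur double bond between C9 and S1. The right side holds one molecule, `COC[C@@H:9]1[N:8]=[N:7][C@@H:6](C(C)=O)[S:1]1`, with a five-membered ring made of S1, C6, N7, N8 and C9. Two bonds form: C6-S1 joins the acetyl-bearing carbon to sulfur, and N8-C9 joins the terminal nitrogen to the methoxymethyl-bearing carbon. C6-N7 drops to a single bond, and S1-C9 drops to a single bond. The formal charges on N7 and N8 are gone in the product. C6 and C9 are each a doubly bonded carbon in the reactants and a stereocentre in the product, and the drawing fixes a configuration at both. Throughout this class two molecules become one; the two reaction energies told here are taken between the separate, relaxed molecules of the two sides, as the product side's energy less the reactant side's; everything here is at B3LYP-D3(BJ)/def2-SVP in the gas phase, the geometries and harmonic frequencies too; each species counts as an ideal gas at 1 atm, 298.15 K. In electronic energy the reaction energy is -24.3 kcal/mol, in free energy -6.9 kcal/mol: this step's correction comes to +17.4 kcal/mol. +14.7 kcal/mol is the entropy term by itself: two freely moving molecules have become one, which trades translation and rotation for vibration; zero-point energy and thermal enthalpy make up the other +2.7 kcal/mol of the correction. For the 22,021 computed steps of whatever class in which two molecules become one, the largest with 28 non-hydrogen atoms, the corrections centre on a median of +18.1 kcal/mol, with four in five between +16.1 kcal/mol and +19.7 kcal/mol; for a step whose class is not counted, that gives: electronic reaction energy plus 18.1 kcal/mol, margin 2.0 kcal/mol. The margin is too narrow for some kinds of joining, though, whose correction is only about 15 kcal/mol. In this one class 71 steps are counted: median correction +17.6 kcal/mol, four fifths of them between +16.5 kcal/mol and +18.5 kcal/mol; the step told here stands inside that range. With the class known, add 17.6 kcal/mol to a further step's electronic reaction energy to get the one in free energy, with a margin of 1.1 kcal/mol (how far that range reaches from its median); it is the correction's spread that the margin measures: how accurate the reaction energy is at this level is another matter. Here the rule by the count of molecules yields -6.2 kcal/mol and the calculation -6.9 kcal/mol: a gap of 0.7 kcal/mol, inside that rule's margin of 2.0 kcal/mol. With the class's median instead, -24.3 kcal/mol plus 17.6 kcal/mol makes -6.7 kcal/mol, 0.2 kcal/mol away from the computed -6.9 kcal/mol, inside the class's margin of 1.1 kcal/mol; on this step the class's rule is the closer of the two.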